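`C[B@H-:7](c1cccc(C#N)c1)[N+:1](C)=[CH2:9]`

Right, begin with the bonds: H7-C9 has to be made and B7-H7 has to be broken as you go through `C[B@H-:7](c1cccc(C#N)c1)[N+:1](C)=[CH2:9]>>C[B:7](c1cccc(C#N)c1)[N:1](C)[CH3:9]`. As drawn, from left to right, this step is a hydride shift from boron to carbon in the Lewis adduct of a borane and an imine. The step starts from the Lewis adduct of the borane and the imine, and the B-N bond stays; the saddle point and the path are computed here for that adduct alone, in the gas phase.

Read the left-hand structure with me, atom by atom. What sits on boron? B7 carries a methyl group, a benzene ring with a cyano group on it, the hydrogen H7 and the nitrogen N1, which gives you four neighbours and a formal negative charge. What sits on nitrogen? N1 carries the formal positive charge, a methyl group, B7 and a double bond to the methylene carbon C9. And C9 itself? On the left it has N1 and two hydrogens.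

Now the right-hand structure. Which atom does H7 leave, and which does it reach? H7 leaves B7 and stands on C9, so C9 has N1 and three hydrogens. N1 now carries two methyl groups and B7. Count the neighbours of B7 again and you get three: the methyl group, the ring and N1. Which formal charges are drawn on this side? None. In the drawing, C9-N1 drops to a single bond. The ring and its cyano group look the same on both sides.

The drawing has given you the atoms; the path needs numbers. A word on conventions: unless something else is named, an energy here is an electronic energy at B3LYP-D3(BJ)/def2-SVP in the gas phase and a barrier is counted from the minimum at the reactant end of the path. The charges are IAO charges and the bond orders are of Wiberg's kind, in the IAO basis.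

Start at the reactant end of the path and walk toward the product end. Where does the transition state lie? The transition state comes at 24% of the stretch of the path in which the bonds change.

Now look to H7-C9 and B7-H7. Once 24% of the stretch of the path in which the bonds change lies behind, the electronic energy at B3LYP-D3(BJ)/def2-SVP in the gas phase has come to 29.2 kcal/mol above the minimum at the reactant end of the path; H7-C9 measures 1.93 Å (bond order 0.11), B7-H7 measures 1.27 Å (0.76).

How high is the barrier, then? The climb comes out as a barrier that comes to 29.2 kcal/mol above the minimum at the reactant end of the path, in electronic energy at B3LYP-D3(BJ)/def2-SVP in the gas phase. Beside it stands a barrier that comes to 29.2 kcal/mol above the minimum at the reactant end of the path, in electronic energy at ωB97M-V/def2-TZVP//B3LYP-D3(BJ)/def2-SVP in the gas phase.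

Is this transition state early or late? Early or late is judged here by the bond orders: on average the two forming and breaking bonds have come 15% of their way at the transition state (early under 40%, late over 60%), which makes it early; the place on the way, in per cent of the stretch, is a second measure. As for the shape of the whole path, the path runs in one stage.

Walk on along the path and read H7-C9 and B7-H7 again. Once 74% of the stretch of the path in which the bonds change lies behind, the electronic energy at B3LYP-D3(BJ)/def2-SVP in the gas phase has come to 10.2 kcal/mol above the minimum at the reactant end of the path; H7-C9 measures 1.17 Å (bond order 0.74), B7-H7 measures 1.64 Å (0.16).

From the point at 74% of that stretch the energy has 41.9 kcal/mol yet to fall to the minimum at the product end of the path. The calculation gives a reaction energy of -31.7 kcal/mol between the minima at the two ends of the path, in electronic energy at B3LYP-D3(BJ)/def2-SVP in the gas phase.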